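`C[Si](C)(C)/[CH:1]=[CH:6]/[CH2:9][B:4](F)F>>C[Si](C)(C)[C@H:1]([CH:6]=[CH2:9])[B:4](F)F`

`CO/[CH:1]=[CH:6]/[CH2:9][B:4](F)F>>CO[C@@H:1]([CH:6]=[CH2:9])[B:4](F)F`

Each of the two reactions drawn here, read from left to right, is a 1,3-borotropic shift of an allylboron compound.

Both the trimethylsilyl member and the methoxy member are built on one three-carbon chain: C1, C6 and C9. C9 is a methylene carbon bonded to B4, a boron atom that carries two fluorine atoms, and a double bond joins C1 to C6. In each reactant that double bond is drawn trans, with C9 and the varied group on opposite sides. The bond changes are identical in the two reactions. B4-C1 forms and B4-C9 breaks, so the boron passes from one end of the chain to the other. C6-C1 drops to a single bond, and C9-C6 rises to a double bond. The one group that differs stands on C1: a trimethylsilyl group, bonded through its silicon, in one member and a methoxy group, bonded through its oxygen, in the other. C1 is thus an atom that gains a bond, the bond to boron, and the changed group is attached directly to it. Each product has a terminal vinyl group, made up of C6 and C9, on C1, which also carries the difluoroboryl group, a hydrogen and the varied group. With four different substituents, C1 is a stereocentre in both products.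

Every barrier below is an electronic energy in the gas phase; two barriers that lie 1.0 kcal/mol or less apart count as too close to call; the two barriers have the same kind of zero: the reactant at its lowest located minimum; no structure is optimised anew for either level: the geometries are those of B3LYP-D3(BJ)/def2-SVP.

The trimethylsilyl member comes to a barrier of 30.6 kcal/mol at B3LYP/def2-SVP, the methoxy member to one of 41.0 kcal/mol; between the two lies a gap of 10.4 kcal/mol, the trimethylsilyl member being the lower.

At B3LYP-D3(BJ)/def2-SVP one finds a barrier of 29.1 kcal/mol for the trimethylsilyl member and of 40.3 kcal/mol for the methoxy member, a gap of 11.2 kcal/mol with the trimethylsilyl member as the lower.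

Going from B3LYP/def2-SVP to B3LYP-D3(BJ)/def2-SVP, the barrier of the trimethylsilyl member moves by -1.5 kcal/mol, that of the methoxy member by -0.7 kcal/mol; with its sign, as the methoxy member's barrier less the trimethylsilyl member's, the gap reads +10.4 kcal/mol and then +11.2 kcal/mol: a move of 0.8 kcal/mol.

With 90 pairs of 91 reactions of this class counted, by size, the median move is 2.5 kcal/mol for a barrier and 0.8 kcal/mol for a gap, and eight gaps of ten move by 1.1 kcal/mol or less; where the gap is called at B3LYP/def2-SVP, in 57 pairs, the order holds at B3LYP-D3(BJ)/def2-SVP in 52, turns in none and is too close to call in 5; this pair is one of those counted.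

Should a further pair of this class come up, what the gap is at B3LYP/def2-SVP serves as the estimate at B3LYP-D3(BJ)/def2-SVP, and eight of ten stay within 1.1 kcal/mol of that; against a gap's 0.8 kcal/mol, a barrier's own median move is 2.5 kcal/mol: twice as much or more; these numbers are on the change of level alone, not on how true either level is.

With 0.8 kcal/mol, the move of this pair's gap lies within the allowance of 1.1 kcal/mol; the order of the two holds, with the trimethylsilyl member the lower at B3LYP/def2-SVP as at B3LYP-D3(BJ)/def2-SVP.

How often such an estimate holds was counted on some computed cases of the class; for further cases it may hold less often.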